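Take only what the drawings settle, and nothing more. The diene `[CH2:3]=[CH:5]/[CH:9]=[CH:4]/Cl` carries a chlorine on C4, and the diene `[CH2:3]=[CH:5]/[CH:9]=[CH:4]/C` carries a methyl group on that same atom. Everything else is shared: the partner in both reactions is `[CH2:8]=[CH:2]C(=O)OCC#N`, with its ester group on C2. Two bonds form, C3-C8 and C4-C2, so a six-membered ring closes. The group that varies therefore sits directly on a bond-forming atom, and the ester group sits on the other end of that same new bond.

What should this one change do to the barrier? The forecaster reasoned that the diene would supply electrons and the ester-bearing partner would accept them. A methyl group on C4 should enrich the diene and withdraw nothing. A chlorine on C4 might donate through its lone pairs, but it should drain the carbon skeleton by its inductive pull. The forecaster judged that the chlorine-bearing carbon would be the less nucleophilic of the two on balance. The effect should tell directly on the new bond C4-C2. The forecaster concluded that the methyl member would have the lower barrier, and it guessed a definite size for the gap.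

The level is ωB97M-V/def2-TZVP//B3LYP-D3(BJ)/def2-SVP in the gas phase and the energies are given in electronic energy, unless something else is named; a barrier is counted from the separated molecules. The blind forecast that the methyl member would have the lower barrier holds: the barrier in electronic energy above the separated molecules at ωB97M-V/def2-TZVP//B3LYP-D3(BJ)/def2-SVP in the gas phase for the chloro member, 14.4 kcal/mol, is higher than that for the methyl member, 13.1 kcal/mol. And how wide is the gap? In the calculation, the barrier in electronic energy above the separated molecules at ωB97M-V/def2-TZVP//B3LYP-D3(BJ)/def2-SVP in the gas phase of the chloro member lies 1.3 kcal/mol above that of the methyl member. The blind forecast of 1.5 kcal/mol for the gap by which the methyl member would lie below the other, both barriers taken in electronic energy above the separated molecules at ωB97M-V/def2-TZVP//B3LYP-D3(BJ)/def2-SVP in the gas phase, came out 0.2 kcal/mol too large, which counts as a hit.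

What has to be known next is what the transition states look like. The changed atom belongs to C4-C2, and that is the bond to measure in each member. How long is it? C4-C2 at the transition state of the methyl member, 2.58 Å, is longer than that bond at the transition state of the chloro member, 2.53 Å. The other new bond, C3-C8, stands at the opposite end of the diene, and it needs measuring too. The chloro member shows C3-C8 at 2.04 Å and C4-C2 at 2.53 Å at the transition state of the chloro member. The methyl member shows C3-C8 at 2.02 Å and C4-C2 at 2.58 Å at the transition state of the methyl member.

Lengths alone leave open how far each bond has come. The bond orders are of Wiberg's kind, in the IAO basis, at B3LYP-D3(BJ)/def2-SVP. At the transition state of the chloro member, C3-C8 is further along than C4-C2, and C3-C8 is further along than C4-C2 at the transition state of the methyl member. Do the two members part company on these measures? The two members are about the same in the C3-C8 distance, the share of its change in bond order that C3-C8 has made and the share of its change in bond order that C4-C2 has made, all at the transition state. And where on the path do the saddle points stand? The transition state is early in both members.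

Where does the step end? The calculation has it that the reaction energy in electronic energy between the separate, relaxed molecules of the two sides at ωB97M-V/def2-TZVP//B3LYP-D3(BJ)/def2-SVP in the gas phase for the methyl member, -45.2 kcal/mol, is higher than that for the chloro member, -48.2 kcal/mol. One check remains: what do the barriers look like at the level used for the geometries? The barrier in electronic energy above the separated molecules at B3LYP-D3(BJ)/def2-SVP in the gas phase for the methyl member, 5.3 kcal/mol, and that for the chloro member, 6.2 kcal/mol, are about the same.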